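Notes to self on the cyano shift in `C[C@H:4]([C:2]#N)/[C:6](O)=[N:9]/N`, which goes to `C/[CH:4]=[C:6](\O)[N:9](N)[C:2]#N`.

Start with what sits where. C4 is a stereocentre carrying a methyl group, a hydrogen, the cyano carbon C2 and the carbon C6. C6 bears a hydroxyl group and is drawn with a double bond to N9. N9 in turn carries an amino group. C2 is triply bonded to its own nitrogen on both sides of the arrow, so the cyano group travels as a unit.

Now the bookkeeping. C4-C2 breaks. N9-C2 forms. As drawn, C4-C6 rises to a double bond and C6-N9 drops to a single bond. The cyano carbon therefore moves from one end of the C4, C6, N9 chain to the other end, and the double bond moves the opposite way. In the product C4 keeps its methyl group and its hydrogen and is no longer a stereocentre, while N9 holds three substituents: C6, the amino group and the cyano group. The reacting atoms C2, C4, C6 and N9 form a ring of four atoms at the transition state.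

Questions I want answered by walking along the path. Where do C2 and N9 stand at the start of the stretch in which the bonds change, and what is the energy there? Where on that stretch does the transition state lie? How high is the barrier? Where does each of the two bonds to C2 reach the midpoint of its change? Does the path run through an intermediate?

Two conventions so that I can still read this later. For the bond numbers, by bond order is meant the Wiberg bond order in the IAO basis. For the energies, what follows is electronic energy at B3LYP-D3(BJ)/def2-SVP in the gas phase wherever nothing else is named, with each barrier counted from the minimum at the reactant end of the path.

At the reactant end of the stretch the thing to look at is the distance from C2 to N9 and the state of the old bond to C4: 2% into the stretch of the path in which the bonds change, the electronic energy at B3LYP-D3(BJ)/def2-SVP in the gas phase stands at 28.4 kcal/mol above the minimum at the reactant end of the path; N9-C2 is 2.12 Å long (bond order 0.09), C4-C2 is 1.51 Å long (1.00).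

Next, the position of the saddle point: the transition state lies at 65% of the stretch of the path in which the bonds change. On its character, judged by how far the bond changes have come, the transition state is late. The climb comes out as a 64.5 kcal/mol barrier in electronic energy above the minimum at the reactant end of the path at B3LYP-D3(BJ)/def2-SVP in the gas phase. A single point on the same geometry yields a 69.1 kcal/mol barrier in electronic energy above the minimum at the reactant end of the path at ωB97M-V/def2-TZVP//B3LYP-D3(BJ)/def2-SVP in the gas phase.

For the two bonds to C2, the midpoints are what the calculation offers. N9-C2 reaches half of its change at 48% of the stretch of the path in which the bonds change. C4-C2 reaches half of its change at 64% of that stretch. On the question of an intermediate, the path runs in one stage.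

Finally the product end, where the things to check are the new bond from N9 to the cyano carbon and what remains between C4 and C2: 99% into the stretch of the path in which the bonds change, the electronic energy at B3LYP-D3(BJ)/def2-SVP in the gas phase stands at 46.1 kcal/mol above the minimum at the reactant end of the path; N9-C2 is 1.36 Å long (bond order 1.11), C4-C2 is 2.37 Å long (0.06).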